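The question is how high the barrier of this step stands, and how that number moves with its starting point, its level and its medium.

In `C[C:8]([CH:2]=[CH2:3])=[CH2:9].FC(F)[CH:5]=[O:6]>>C[C:8]1=[CH:2][CH2:3][O:6][C@H:5](C(F)F)[CH2:9]1`, the diene carbon C8 carries a methyl group and stands next to the end methylene C9, while the other end methylene, C3, sits on C2. The aldehyde carbon C5 carries a difluoromethyl group and a double bond to O6. Two bonds form, C9-C5 and C3-O6, and a ring of six atoms closes. C8-C2 rises to a double bond, whereas C9-C8, C2-C3 and C5-O6 each drop to a single bond.

As drawn, from left to right, this step is a hetero-Diels-Alder reaction of a diene with a heterodienophile.

From the structures one would expect the difluoromethyl group to pull electron density from the carbonyl and to make the aldehyde a better dienophile than a plain aldehyde. That should bring the barrier below that of an unactivated carbonyl. The forecaster reasoned that the strong carbon-oxygen pi bond would keep the step demanding all the same. The reaction was expected to run downhill. It should release less energy than a reaction among carbon atoms alone, because the strong pi bond would be given up and only ordinary sigma bonds and a trisubstituted alkene would be gained.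

The saddle point of this step is the exo one, with six reacting atoms in its ring. For the energies, the level is ωB97M-V/def2-TZVP//B3LYP-D3(BJ)/def2-SVP in the gas phase, the energies are given in electronic energy and a barrier is counted from the separated molecules, unless something else is named. The calculation gives a barrier of 18.9 kcal/mol above the separated molecules, in electronic energy at ωB97M-V/def2-TZVP//B3LYP-D3(BJ)/def2-SVP in the gas phase. On the height of that climb, the blind forecast of 25.0 kcal/mol for the barrier in electronic energy above the separated molecules at ωB97M-V/def2-TZVP//B3LYP-D3(BJ)/def2-SVP in the gas phase came out 6.1 kcal/mol too high.

The two partners also form a complex at the reactant end of the path, a starting point of its own. That zero brings a barrier of 19.4 kcal/mol above the complex of the two partners, in electronic energy at ωB97M-V/def2-TZVP//B3LYP-D3(BJ)/def2-SVP in the gas phase. The gap between the two zeros comes next. Counted from the complex of the two partners the barrier in electronic energy at B3LYP-D3(BJ)/def2-SVP in the gas phase is 3.3 kcal/mol higher than counted from the separated molecules. Keep basis-set superposition in mind: with a double-zeta basis, partners that sit close use each other's basis functions, so the complex and the saddle point both come out a few kcal/mol too low relative to the separated molecules.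

Now for the level of theory, with the structures held fixed. Turning through the levels, level after level on the same structures (the saddle point and the minima on both sides, from B3LYP-D3(BJ)/def2-SVP), the barrier in electronic energy above the separated molecules in the gas phase reads 12.2 kcal/mol at B3LYP-D3(BJ)/def2-SVP, 18.0 kcal/mol at B3LYP/6-31G(d), 18.3 kcal/mol at ωB97X-D/6-311+G(d,p) and 18.9 kcal/mol at ωB97M-V/def2-TZVP. Starting from the geometry's own level, in electronic energy in the gas phase, the change from B3LYP-D3(BJ)/def2-SVP to B3LYP/6-31G(d)//B3LYP-D3(BJ)/def2-SVP raises the barrier, counted from the separated molecules, by 5.8 kcal/mol. Likewise, in electronic energy in the gas phase, the change from B3LYP-D3(BJ)/def2-SVP to ωB97X-D/6-311+G(d,p)//B3LYP-D3(BJ)/def2-SVP raises the barrier, counted from the separated molecules, by 6.1 kcal/mol.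

The medium comes last: the barrier, counted from the separated molecules, moves by 0.0 kcal/mol on the way from the gas phase into a conductor-like polarizable continuum model of acetonitrile, at B3LYP-D3(BJ)/def2-SVP, in electronic energy: the two values count as about the same. With the other model of that solvent, the barrier, counted from the separated molecules, moves by 0.3 kcal/mol on the way from the gas phase into the SMD (solvation model based on density) continuum model of acetonitrile, at B3LYP-D3(BJ)/def2-SVP, in electronic energy: the two values count as about the same. In the second solvent, the barrier, counted from the separated molecules, moves by 0.0 kcal/mol on the way from the gas phase into a conductor-like polarizable continuum model of toluene, at B3LYP-D3(BJ)/def2-SVP, in electronic energy: the two values count as about the same. With its other model, the barrier, counted from the separated molecules, moves by 0.2 kcal/mol on the way from the gas phase into the SMD (solvation model based on density) continuum model of toluene, at B3LYP-D3(BJ)/def2-SVP, in electronic energy: the two values count as about the same.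

The path ends with a reaction energy of -32.4 kcal/mol between the minima at the two ends of the path, in electronic energy at ωB97M-V/def2-TZVP//B3LYP-D3(BJ)/def2-SVP in the gas phase. The geometry's level gives a reaction energy of -31.2 kcal/mol between the minima at the two ends of the path, in electronic energy at B3LYP-D3(BJ)/def2-SVP in the gas phase. The separated molecules give a reaction energy of -34.6 kcal/mol between the separate, relaxed molecules of the two sides, in electronic energy at ωB97M-V/def2-TZVP//B3LYP-D3(BJ)/def2-SVP in the gas phase. The blind forecast of -20.0 kcal/mol for the reaction energy in electronic energy between the separate, relaxed molecules of the two sides at ωB97M-V/def2-TZVP//B3LYP-D3(BJ)/def2-SVP in the gas phase came out 14.6 kcal/mol too high.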